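Here is the problem as it is set. Take the step `C[CH2:6][CH2:5][NH:4][NH2:7]>>[H]/[N:7]=[NH+:4]\[CH2-:5].C[CH3:6]`. How high is the barrier, and where does the transition state lie between the two sides? What follows is electronic energy at B3LYP-D3/TZVP in the gas phase wherever nothing else is named, with each barrier counted from the reactant as the data set optimised it on its own. The energies are the RGD1 data set's own, at B3LYP-D3/TZVP; the set assigned the saddle point to this reaction with a trained classifier and reports no path followed from it at a DFT level; bond orders and charges are ours, at B3LYP-D3(BJ)/def2-SVP on the data set's geometries.

Now let us solve it, and you begin with the drawn structures. The reactant is `C[CH2:6][CH2:5][NH:4][NH2:7]`, a propyl chain on a hydrazine. The products are `[H]/[N:7]=[NH+:4]\[CH2-:5]` and `C[CH3:6]`. Which bonds must change? C5-C6 breaks. N7-H7 breaks. C6-H7 forms. Count the reacting atoms: H7, N7, N4, C5 and C6 make a ring of five atoms at the saddle point. In the drawn product N4 bears a positive formal charge, C5 a negative one, and N4-N7 rises to a double bond.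

What would you say with no computer at hand? The forecaster reasoned that a ring of five is a less comfortable frame for handing over a hydrogen than a ring of six. It reasoned, mistakenly, that the charged fragment left behind would get no relief for its carbanion, whose charge is in fact stabilised by the positive N4 and delocalised onto N7; it also reasoned that ethane could not make up for two bonds cleaved at once. The forecaster concluded that the saddle point would have to pay close to the whole price of both cleavages. The forecaster expected the carbon-carbon bond to be stretched a good deal there. It expected the nitrogen-hydrogen distance to exceed a normal bond of that kind while the bond would not yet be gone.

How high is the climb, then? The calculation gives a barrier of 72.9 kcal/mol in electronic energy at B3LYP-D3/TZVP in the gas phase (above the reactant as the data set optimised it on its own). On the height: the blind forecast of 88.0 kcal/mol for the barrier in electronic energy at B3LYP-D3/TZVP in the gas phase (above the reactant as the data set optimised it on its own) came out 15.1 kcal/mol too high. For the balance of the two sides the calculation gives a reaction energy of 30.0 kcal/mol in electronic energy at B3LYP-D3/TZVP in the gas phase (between the molecules of the two sides, each as the data set optimised it on its own). For the back reaction it gives a 42.9 kcal/mol reverse barrier in electronic energy at B3LYP-D3/TZVP in the gas phase (above the separate products, each as the data set optimised it on its own).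

Next question: what does the ring look like at the top? The calculated geometry has 1.48 Å for C6-H7 and 2.53 Å for C5-C6 and 1.25 Å for N7-H7 at the transition state. On the carbon-carbon distance: the forecast of 2.15 Å for C5-C6 came out 0.38 Å too short. On the nitrogen-hydrogen distance: the forecast of 1.35 Å for N7-H7 came out 0.10 Å too long, which counts as a hit.

Distances alone do not tell you how much bonding remains, and you need a second measure for that. A word on it: bond orders are Wiberg bond orders in the IAO basis and charges are IAO charges, at B3LYP-D3(BJ)/def2-SVP on the data set's geometries. On the two breaking bonds: the bond order of C5-C6 at the transition state, 0.37, is smaller than that of N7-H7, 0.54. The new bond shows a bond order of 0.41 for C6-H7 at the transition state. How far has each bond come? By the calculation C5-C6 has made 62% of its change in bond order, and N7-H7 has made 42% of its change in bond order. For the new bond, C6-H7 has made 42% of its change in bond order. On the two breaking bonds once again: at the transition state, N7-H7 is less advanced than C5-C6.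

What about the backbone that stays? There the calculation gives a bond order of 1.41 for C5-N4 at the transition state and a bond order of 1.11 for N4-N7. And the charge on the departing carbon? The calculation finds a charge of -0.43 e on C6, beside a charge of -0.19 e on C5.

The last question is where the saddle point lies. By the calculation the three forming and breaking bonds have made 49% of their change in bond order on average, and the transition state is central.

Answer: a barrier of 72.9 kcal/mol in electronic energy at B3LYP-D3/TZVP in the gas phase (above the reactant as the data set optimised it on its own); a central transition state.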